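Which groups sit on the reacting atoms in `COc1cccc([NH2+:7][BH3-:3])c1.C[N:2]=[CH2:4]>>COc1cccc([NH:7][BH2:3])c1.C[NH:2][CH3:4]`? In the amine borane `[BH3-:3][NH2+:7]c1cccc(OC)c1`, N7 bears H7, B3 and a phenyl ring with a methoxy group in the meta position. B3 bears H3 and two further hydrogens. N7 carries a formal positive charge and B3 a formal negative charge. In the imine `[CH2:4]=[N:2]C`, N2 bears a methyl group and is double-bonded to C4, a methylene end with two hydrogens.

As drawn, from left to right, this step is a transfer of two hydrogens from an amine borane to an imine.

Which bonds change, and between which atoms? H7 passes from N7 to N2: H7-N7 breaks and H7-N2 forms. H3 passes from B3 to C4: B3-H3 breaks and H3-C4 forms. C4-N2 drops to a single bond.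

What is new in the products? N2 of `C[NH:2][CH3:4]` now bears H7, and C4 bears the former H3 as the third hydrogen of a methyl group. In `[BH2:3][NH:7]c1cccc(OC)c1`, N7 now bears one hydrogen, B3 bears two, and both atoms carry no formal charge.

Gas phase, electronic energies, barriers from the separated molecules; the geometries come from B3LYP-D3(BJ)/def2-SVP.

2.2 kcal/mol at B3LYP-D3(BJ)/def2-SVP, 6.9 kcal/mol at B3LYP-D3(BJ)/def2-TZVP: this step's barrier moves by +4.7 kcal/mol between the two. In its class 122 steps are computed alike, median move +4.6 kcal/mol; eight of ten are found in the span from +4.1 kcal/mol to +5.8 kcal/mol: this step lies inside that span. An estimate for a next step of the class computed alike: its barrier at B3LYP-D3(BJ)/def2-SVP and the class's median on top, 1.2 kcal/mol either way, for the barrier at B3LYP-D3(BJ)/def2-TZVP; eight of ten or more of the counted steps bear that out. Taken as it is, this step's barrier at B3LYP-D3(BJ)/def2-SVP misses the one at B3LYP-D3(BJ)/def2-TZVP by 4.7 kcal/mol; the sum with the median is 6.8 kcal/mol, 0.1 kcal/mol the distance left: within the allowance. None of the 122 steps counted is this step.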